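`C[S:9][O:2][CH2:7][C:6]#[C:5]c1cccc(C#N)c1`

Your business today is two bonds, C5-S9 and C7-O2, in the reaction as drawn: `C[S:9][O:2][CH2:7][C:6]#[C:5]c1cccc(C#N)c1>>C[S@:9](=[O:2])[C:5](c1cccc(C#N)c1)=[C:6]=[CH2:7]`. The step drawn here, read from left to right, is a [2,3]-sigmatropic rearrangement of a propargylic sulfenate to an allenyl sulfoxide. What do you have on the left? You have an open chain. A methyl group sits on S9, S9 is singly bonded to O2, and O2 is attached to the methylene carbon C7. C7 is bonded to C6, and C6 is joined by a triple bond to C5. C5 carries a benzene ring, and a cyano group stands meta to C5 on that ring. What do you have on the right? You have a sulfoxide whose sulfur S9 bears the methyl group, the oxygen O2 and the allene carbon C5, and S9 is drawn with a defined configuration. The allene runs from C5 through C6 to C7, with the cyanophenyl ring on C5 and two hydrogens on the terminal carbon C7. Which bonds differ? C5-S9 forms, and C7-O2 breaks. O2-S9 rises to a double bond. C6-C7 rises to a double bond as well. And C5-C6, drawn triple on the left, is drawn double on the right.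

The energies are electronic, in the gas phase; each reaction energy is taken between the reactant and the product, each at its lowest located minimum; the geometries come from B3LYP-D3(BJ)/def2-SVP and stay the same at both levels. This step's reaction energy reads 5.9 kcal/mol at B3LYP-D3(BJ)/def2-SVP and -3.0 kcal/mol at ωB97M-V/def2-TZVP; that is a shift of -8.9 kcal/mol; so the reaction energy changes sign with the level. For this class (89 counted steps), the shift has its median at -7.8 kcal/mol; -9.2 kcal/mol to -6.7 kcal/mol holds eight of ten; this step is among those counted and lies inside that span. Given a further step of the class, the estimate of the reaction energy at ωB97M-V/def2-TZVP is the value at B3LYP-D3(BJ)/def2-SVP less 7.8 kcal/mol, with a margin of 1.4 kcal/mol, as far as that span reaches from the median; what the margin covers is the shift's spread among the counted steps, not the error of either level. This step by the rule: 5.9 kcal/mol less 7.8 kcal/mol comes to -1.9 kcal/mol; the value computed at ωB97M-V/def2-TZVP is -3.0 kcal/mol, 1.1 kcal/mol away, inside the margin.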